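The bonds to be made in `C1CC12[CH:4]=[CH:1][CH:6]=[CH:5]2.c1ccc([CH:9]=[S:3])cc1>>c1ccc([C@H:9]2[C@H:4]3C4(CC4)[C@H:5]([CH:6]=[CH:1]3)[S:3]2)cc1` are C4-C9 and C5-S3, and C9-S3 drops to a single bond. As drawn, from left to right, this step is a hetero-Diels-Alder reaction of a diene with a thiocarbonyl compound.

The diene is `[CH:1]1=[CH:4]C2([CH:5]=[CH:6]1)CC2`, a five-membered carbon ring with one double bond between C4 and C1 and another between C6 and C5. The fifth ring atom is a spiro carbon, bonded to both C4 and C5 and also a member of a cyclopropane ring. C4 and C5 are the two diene ends, and each carries one hydrogen. The partner is thiobenzaldehyde, `[S:3]=[CH:9]c1ccccc1`: C9 carries one hydrogen and a phenyl group and is double-bonded to S3, which carries nothing further. Within the diene, C4-C1 drops to a single bond, C6-C5 drops to a single bond, and C1-C6 rises to a double bond. At the saddle point the reacting atoms form a ring of six atoms, and the shape is exo, with the phenyl group as the reference. The product, `[CH:6]1=[CH:1][C@H:4]2[C@H:9](c3ccccc3)[S:3][C@@H:5]1C21CC1`, is a bridged bicycle in which a new two-atom bridge of C9 and S3 spans C4 and C5. C4 now bears C9, C5 now bears S3, and S3 is a ring sulfur with two carbon neighbours.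

Measured from the separated molecules, the two barriers share one level, B3LYP-D3(BJ)/def2-SVP in the gas phase, which also gave geometries and harmonic frequencies; in this class two molecules meet at the saddle point. A barrier with zero-point energy is the electronic barrier plus the change in the energy that vibrations retain at absolute zero. For this step the calculation gives 2.9 kcal/mol in electronic energy and 4.1 kcal/mol with zero-point energy: its correction is +1.2 kcal/mol. Four in five corrections among 148 counted steps of this class fall between +0.9 kcal/mol and +1.8 kcal/mol; the median is +1.4 kcal/mol; the step told here lies inside that range. With only the electronic barrier of a further step in hand: add 1.4 kcal/mol, keep 0.5 kcal/mol as margin; at least four of five counted steps lay inside. Here: 2.9 kcal/mol plus 1.4 kcal/mol makes 4.3 kcal/mol, against 4.1 kcal/mol computed: 0.2 kcal/mol apart, inside the margin.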